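One bond has to form and two have to break in `C[C:6]1=[C:5](Br)[CH2:7]S[CH2:8]1>>C[c:6]1[c:5](Br)[cH:7]s[cH:8]1.[H][H]`: H7-H8 forms, H7-C7 breaks and C8-H8 breaks. The step drawn here, read from left to right, is a loss of dihydrogen from a five-membered ring (a 1,4-elimination across the ring). The reactant `C[C:6]1=[C:5](Br)[CH2:7]S[CH2:8]1` is a five-membered ring made of one sulfur atom and four carbon atoms. C7 and C8 are the two ring carbons bonded to sulfur, and each of them carries two hydrogens. H7 sits on C7 and H8 on C8; the other hydrogen on each carbon stays in place. C5 bears the bromine, C6 bears the methyl group, and the double bond of the reactant joins C5 to C6. The two departing hydrogens start on different carbons, linked through sulfur on one side of the ring and through C5 and C6 on the other. In `C[c:6]1[cH:8]s[cH:7][c:5]1Br` the ring still has its five atoms, and C7 and C8 each keep one hydrogen. Bond orders are Wiberg bond orders in the IAO basis. C7-C5 and C6-C8 gain double-bond character in that ring. The second product is `[H][H]`, the molecule made of H8 and H7.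

For the path that comes next, unless something else is named, barriers are counted from the minimum at the reactant end of the path and given in electronic energy, in the gas phase, at B3LYP-D3(BJ)/def2-SVP. The atoms to watch are H8 and H7: 3% of the way along the stretch of the path in which the bonds change, the electronic energy at B3LYP-D3(BJ)/def2-SVP in the gas phase lies 31.9 kcal/mol above the minimum at the reactant end of the path; H7-H8 measures 1.57 Å (bond order 0.05), H7-C7 measures 1.20 Å (0.87), C8-H8 measures 1.20 Å (0.87). Where does the transition state lie? The transition state comes at 37% of the stretch of the path in which the bonds change. The climb up to that point comes out as a barrier of 61.9 kcal/mol at B3LYP-D3(BJ)/def2-SVP in the gas phase, in electronic energy, above the minimum at the reactant end of the path. Beside it stands a barrier of 65.1 kcal/mol at ωB97M-V/def2-TZVP//B3LYP-D3(BJ)/def2-SVP in the gas phase, in electronic energy, above the minimum at the reactant end of the path. How far have the bond changes come at that saddle point? Judged by how far the bond changes have come at the transition state, 50% on average (under 40% early, over 60% late), the transition state is central; the per cent of the stretch says where it lies on the way, which is another measure.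

Do C8-H8 and H7-C7 change together or one after the other? Along the path C8-H8 and H7-C7 change together. At the transition state, C8-H8 and H7-C7 are about equally far along. And how do C8-H8 and H7-H8 run along the path? Along the path C8-H8 and H7-H8 change together. The path runs in one stage. How far along the stretch does each bond make its change? H7-H8 has made half of its change by 39% of the stretch of the path in which the bonds change; H7-C7 has made half of its change by 35% of that stretch; C8-H8 has made half of its change by 35% of that stretch.

Now H8 and H7 again, with H7-C7 and C8-H8 as the bonds to read: 76% of the way along the stretch of the path in which the bonds change, the electronic energy at B3LYP-D3(BJ)/def2-SVP in the gas phase lies 46.5 kcal/mol above the minimum at the reactant end of the path; H7-H8 measures 0.78 Å (bond order 0.87), H7-C7 measures 1.95 Å (0.09), C8-H8 measures 1.95 Å (0.09). The path goes on beyond the point at 76% of that stretch: the energy there is still 29.8 kcal/mol above the minimum at the product end of the path. The step has a reaction energy of 16.7 kcal/mol at B3LYP-D3(BJ)/def2-SVP in the gas phase, in electronic energy, between the minima at the two ends of the path.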